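We draw `O=[c:7]1[o:9][n:6][c:8](-[c:5]2c(F)c(F)c(F)c(F)c2F)[o:2]1` on the board and look at what sits around the reacting atoms. The ring has five members. C7 carries the carbonyl oxygen outside the ring and sits between O2 and O9, N6 sits between O9 and C8, and C8 bears the pentafluorophenyl group through its ring carbon C5. Now we mark the changes. C7-O2 breaks, N6-O9 breaks, C5-C8 breaks, and the new bond C5-N6 forms. So the aryl group moves from C8 over to N6 in this step, and C7 leaves with O9 and its carbonyl oxygen. On the right of the arrow we write carbon dioxide, `O=C=O`, and the aryl isocyanate `O=C=Nc1c(F)c(F)c(F)c(F)c1F`.

What does this cost, and what does it release? Let us hear the forecaster who saw only these structures. The forecaster reasoned that cleaving the nitrogen-oxygen bond while the ring opens would govern the barrier. It thought the aryl migration would be only partly advanced at the transition state. It judged that this ring would need heat but no catalyst to fragment. It reasoned that the pentafluorophenyl group would be a poorer migrating group than an electron-rich aryl, and that this should nudge the barrier up. The forecaster expected the reaction to release energy. It reasoned that a weak nitrogen-oxygen single bond would give way to two stable cumulated double-bond systems, one of them in carbon dioxide.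

Now to the calculation. What follows is electronic energy at ωB97M-V/def2-TZVP on geometries from B3LYP-D3(BJ)/def2-SVP in the gas phase wherever nothing else is named, with each barrier counted from the reactant at its lowest located minimum. How high is the saddle point? The climb comes out as a barrier of 40.4 kcal/mol in electronic energy above the reactant at its lowest located minimum at ωB97M-V/def2-TZVP//B3LYP-D3(BJ)/def2-SVP in the gas phase. On the height of the saddle point, the blind forecast of 33.0 kcal/mol for the barrier in electronic energy above the reactant at its lowest located minimum at ωB97M-V/def2-TZVP//B3LYP-D3(BJ)/def2-SVP in the gas phase came out 7.4 kcal/mol too low. Across the arrow the calculation finds a reaction energy of -42.6 kcal/mol in electronic energy between the separate, relaxed molecules of the two sides at ωB97M-V/def2-TZVP//B3LYP-D3(BJ)/def2-SVP in the gas phase. The blind forecast of -62.0 kcal/mol for the reaction energy in electronic energy between the separate, relaxed molecules of the two sides at ωB97M-V/def2-TZVP//B3LYP-D3(BJ)/def2-SVP in the gas phase came out 19.4 kcal/mol too low.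

Next we stay at this saddle point and change only the kind of energy. Next on the board stands a barrier of 37.5 kcal/mol in electronic energy with zero-point energy above the reactant at its lowest located minimum at ωB97M-V/def2-TZVP//B3LYP-D3(BJ)/def2-SVP in the gas phase. Then comes a barrier of 38.2 kcal/mol in enthalpy above the reactant at its lowest located minimum at ωB97M-V/def2-TZVP//B3LYP-D3(BJ)/def2-SVP in the gas phase. For the step to free energy, going from electronic energy to free energy (harmonic, 1 atm) at B3LYP-D3(BJ)/def2-SVP in the gas phase lowers the barrier, counted from the reactant at its lowest located minimum, by 3.9 kcal/mol. That puts us at a barrier of 36.5 kcal/mol in free energy (harmonic, 1 atm) above the reactant at its lowest located minimum at ωB97M-V/def2-TZVP//B3LYP-D3(BJ)/def2-SVP in the gas phase.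

The treatment of low modes after Grimme gives each vibration an entropy between that of a harmonic oscillator and that of a free rotor, closer to the rotor the softer the vibration, while zero-point energy and enthalpy stay harmonic. With that treatment we write a barrier of 36.8 kcal/mol in free energy (low modes after Grimme, 1 atm) above the reactant at its lowest located minimum at ωB97M-V/def2-TZVP//B3LYP-D3(BJ)/def2-SVP in the gas phase.

The standard state remains. With harmonic modes we write a barrier of 36.5 kcal/mol in free energy (harmonic, 1 M) above the reactant at its lowest located minimum at ωB97M-V/def2-TZVP//B3LYP-D3(BJ)/def2-SVP in the gas phase. With low modes after Grimme the final entry is a barrier of 36.8 kcal/mol in free energy (low modes after Grimme, 1 M) above the reactant at its lowest located minimum at ωB97M-V/def2-TZVP//B3LYP-D3(BJ)/def2-SVP in the gas phase.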